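What the forecaster saw was `N=[C:9]=[CH2:1].NO[CH2:6][NH2:5]>>[H]/N=[CH:9]/[CH3:1].[H]/[N:5]=[CH:6]/ON`. The forecaster thought at once of two hydrogens crossing over through a cycle of six atoms. I fix the names: partner A is `[NH2:5][CH2:6]ON`, which bears H6, N5, C6 and H5, and partner B is `[CH2:1]=[C:9]=N`, which bears C1 and C9. I read the drawing next and commit to it. H6 moves from C6 to C9. H5 moves from N5 to C1. C9-H6 forms and C1-H5 forms. H6-C6 breaks and H5-N5 breaks. C1-C9 drops to a single bond, and C6-N5 rises to a double bond.

Now I follow the forecaster's reasoning. The forecaster reasoned that H6 would be hydride-like, with a nitrogen and an oxygen on C6. It reasoned that C9 would be the electrophilic site of the cumulene. The forecaster argued that this activation should hold the barrier below that of a transfer of two hydrogens to a simple alkene. It thought that two breaking bonds and a bent cumulene would still cost energy. The forecaster pictured H6 roughly midway between C6 and C9. The transition state should be central, with both hydrogens in mid-flight and the cumulene only partly bent.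

I turn to the calculation and start with the carbon that receives H6. The optimised structure has a C9-H6 distance of 1.27 Å at the transition state, on the way to a C9-H6 distance of 1.11 Å at the product end of the path. The blind forecast of 1.40 Å for C9-H6 at the transition state came out 0.13 Å too long. Next I take the carbon that gives H6 up. That bond starts from an H6-C6 distance of 1.11 Å at the reactant end of the path and stands at an H6-C6 distance of 1.50 Å at the transition state. The forecast of 1.32 Å for H6-C6 came out 0.18 Å too short. Now the other hydrogen. The saddle point has an H5-N5 distance of 1.12 Å and a C1-H5 distance of 1.73 Å. I look at the motion across the top of the path, which comes with a single imaginary frequency of 955i cm-1. H6-C6 makes up 43% of the stretching of the four forming and breaking bonds in the imaginary mode, and H5-N5 makes up 10% of the stretching of the four forming and breaking bonds in the imaginary mode.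

For the progress of each bond I need a scale: charges are IAO charges and bond orders are Wiberg bond orders in the IAO basis, at B3LYP-D3(BJ)/def2-SVP. H6-C6 stands at 63% of its change in bond order at the transition state, and C9-H6 stands at 62% of its change in bond order. H5-N5 stands at 25% of its change in bond order, and C1-H5 stands at 22% of its change in bond order. The forecaster pictured both hydrogens in mid-flight, but H5 is less far along than that. The two bonds between heavy atoms show a bond order of 1.29 for C6-N5 and a bond order of 1.40 for C1-C9. The four forming and breaking bonds have made 43% of their change in bond order on average, with a synchronicity of 0.70 at the transition state. The blind forecast that the transition state would be central holds: the saddle point is central. I check the flow of charge as well: partner A has given up 0.29 e of charge at the transition state, and partner B has taken up 0.29 e of charge at the transition state.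

Now I need energies, and the convention comes with them: energies are given in electronic energy at ωB97M-V/def2-TZVP//B3LYP-D3(BJ)/def2-SVP in the gas phase, unless something else is named, and a barrier is counted from the complex of the two partners. I take the two ends of the path, which give a reaction energy in electronic energy between the minima at the two ends of the path at ωB97M-V/def2-TZVP//B3LYP-D3(BJ)/def2-SVP in the gas phase that comes to -18.2 kcal/mol. Then I ask what it costs to bend each molecule into its saddle-point shape. Partner A takes an electronic distortion energy of partner A of 47.8 kcal/mol at B3LYP-D3(BJ)/def2-SVP in the gas phase. Partner B takes an electronic distortion energy of partner B of 28.2 kcal/mol at B3LYP-D3(BJ)/def2-SVP in the gas phase. Against these stands an electronic interaction energy of -36.3 kcal/mol between the two distorted partners at the transition state at B3LYP-D3(BJ)/def2-SVP in the gas phase. One height remains to settle, from two starting points. From the separated molecules, the calculation has a 39.6 kcal/mol barrier in electronic energy above the separated molecules at B3LYP-D3(BJ)/def2-SVP in the gas phase. From the complex, the height comes out as a 56.0 kcal/mol barrier in electronic energy above the complex of the two partners at ωB97M-V/def2-TZVP//B3LYP-D3(BJ)/def2-SVP in the gas phase. The blind forecast of 24.0 kcal/mol for the barrier in electronic energy above the complex of the two partners at ωB97M-V/def2-TZVP//B3LYP-D3(BJ)/def2-SVP in the gas phase came out 32.0 kcal/mol too low.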